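What has to happen to the bonds in `C[BH-:9](C)[O+:2]=[C:4](C)CC1OCCO1>>C[B:9](C)[O:2][C@H:4](C)CC1OCCO1`, and how high is the barrier of that step?

Start with the two bonds that are made or broken: H9-C4 forms and B9-H9 breaks. As drawn, from left to right, this step is a hydride shift from boron to carbon in the Lewis adduct of a borane and a carbonyl compound.

Let us read the reactant atom by atom. Boron B9 carries two methyl groups, the hydrogen H9 and the oxygen O2, and it bears a formal negative charge. O2 bears the formal positive charge; it is joined to B9 by a single bond and to C4 by a double bond. C4 is the carbon of the carbonyl group. Beyond O2 it carries a methyl group and a methylene group. That methylene group leads on to a five-membered ring, drawn with three carbon atoms and two oxygen atoms; the ring carbon attached to the methylene group sits between the two ring oxygens. This ring is a spectator as drawn: none of its bonds stands among those that change, and neither does any bond to a methyl group.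

In the same step C4-O2 drops to a single bond. The B9-O2 link is drawn single on both sides of the arrow.

What is new in the product is the H9-C4 bond: C4 now bears the former H9, O2, the methyl group and the methylene group, and it is drawn as a stereocentre with one defined configuration. B9 now bears three groups, its two methyl groups and O2, and the drawing carries no formal charge on any atom.

Both barriers are electronic energies in the gas phase, counted from the reactant at its lowest located minimum, on geometries from B3LYP-D3(BJ)/def2-SVP. The barrier of this step: 13.8 kcal/mol at B3LYP/def2-SVP; 13.3 kcal/mol at B3LYP-D3(BJ)/def2-SVP; the move, -0.5 kcal/mol. Among the 120 steps of its class computed alike the median move is -1.0 kcal/mol; between -1.9 kcal/mol and -0.5 kcal/mol lie eight of ten: this step lies at the upper edge of that span. In eight of ten or more of these steps the class's median, added to the barrier at B3LYP/def2-SVP, gave the barrier at B3LYP-D3(BJ)/def2-SVP to within 0.9 kcal/mol: on a next step of the class computed alike allow for that much. For this step the sum is 12.8 kcal/mol and the barrier at B3LYP-D3(BJ)/def2-SVP 13.3 kcal/mol: 0.5 kcal/mol apart, within the allowance; taken as it is, the barrier at B3LYP/def2-SVP misses that at B3LYP-D3(BJ)/def2-SVP by 0.5 kcal/mol; this step is itself among the 120 steps counted.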